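Let us take one case and ask what a forecaster could see of it. It saw the reactant `NO[C:9](C[CH:7](O)[CH2:6][CH3:1])=[CH2:8]`, the two products `NO[C:9]1([CH3:8])C[CH:7]1O` and `[CH2:1]=[CH2:6]`, and the list of bonds that change. It saw no number from any calculation.

What do the drawings say? C8-H1 forms and C7-C9 forms. C1-H1 breaks and C7-C6 breaks. In the reactant C9 carries the aminooxy group and C7 the hydroxyl group. In the first product C7 and C9 are bonded to each other and to one further carbon, and C8 is a methyl carbon. C1 and C6 make up the second product. The six reacting atoms form a ring at the saddle point.

Now the reasoning. The forecaster reasoned that building the small carbon ring of the product would be paid for largely at the transition state. It reasoned that the hydrogen comes from an unactivated carbon, so that its breaking bond should find no support beyond the developing double bond of the small product. The forecaster judged that the two oxygen substituents would help only weakly. The barrier was expected to be costly for these two reasons.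

And the geometry? The forecaster pictured bond making and bond breaking as advanced to comparable degrees, so that the transition state would be central. It expected the new carbon-carbon bond to be only partly formed. It expected the hydrogen to sit roughly in the middle between its two carbons.

Then the calculation. You need a convention before you read any bond order: by bond order is meant the Wiberg bond order in the IAO basis, by charge the IAO charge, at B3LYP-D3(BJ)/def2-SVP on the data set's geometries. At the saddle point the calculation gives C8-H1 at 1.24 Å and C7-C9 at 2.26 Å and C1-H1 at 1.56 Å and C7-C6 at 2.31 Å at the transition state. How far has each of the four bonds changed there? On the two forming bonds: C8-H1 has made 63% of its change in bond order, and C7-C9 has made 32% of its change in bond order. On the two breaking bonds: C1-H1 has made 68% of its change in bond order, and C7-C6 has made 59% of its change in bond order. On the four as a group: the four forming and breaking bonds have made 56% of their change in bond order on average. The calculation also gives a synchronicity of 0.86 at the transition state.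

Now you need energies, and with them a second convention: unless something else is named, an energy here is an electronic energy at B3LYP-D3/TZVP in the gas phase, and a barrier is counted from the reactant as the data set optimised it on its own. Bond orders and charges are ours, at B3LYP-D3(BJ)/def2-SVP on the geometries of the RGD1 data set; the energies are that set's own, at B3LYP-D3/TZVP; the set assigned the saddle point to this reaction with a trained classifier, and it reports no path followed from it at a DFT level. How high is the saddle point? The calculation gives a 95.4 kcal/mol barrier in electronic energy at B3LYP-D3/TZVP in the gas phase (above the reactant as the data set optimised it on its own). For the two sides it gives a 40.6 kcal/mol reaction energy in electronic energy at B3LYP-D3/TZVP in the gas phase (between the molecules of the two sides, each as the data set optimised it on its own). For the way back it gives a reverse barrier in electronic energy at B3LYP-D3/TZVP in the gas phase (above the separate products, each as the data set optimised it on its own) that comes to 54.8 kcal/mol.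

Now the verdicts, item by item. On the position of the saddle point: the blind forecast that the transition state would be central holds: this is a central transition state. On the carbon-carbon bond of the new ring: the blind forecast of 2.20 Å for C7-C9 at the transition state came out 0.06 Å too short, which counts as a hit. On the hydrogen and its new carbon: the forecast of 1.45 Å for C8-H1 came out 0.21 Å too long. On the energy: the blind forecast of 55.0 kcal/mol for the barrier in electronic energy at B3LYP-D3/TZVP in the gas phase (above the reactant as the data set optimised it on its own) came out 40.4 kcal/mol too low.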